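A: The drawn structures first: `C(/c1nc([C:5](=[CH2:6])OCC)nc2n(cnc21)Cc1ccccc1)=C\c1ccccc1.[C:2](F)(F)F>>c12n(Cc3ccccc3)cnc2c(nc([C:5](OCC)[CH2:6][C:2](F)(F)F)n1)/C=C/c1ccccc1`. C5 carries an ethoxy group and a fused ring system, and it is doubly bonded to C6. C6 is the methylene end, bearing two hydrogens and no other group. C2 carries three fluorines.

B: And the rest of the ring system?

A: It bears a phenylvinyl arm and a benzyl group. Neither is bonded directly to C5, C6 or C2.

B: Which bonds change?

A: C6-C2 is the new bond. C6-C5 drops to a single bond. No bond breaks. In the product, C5 carries the ethoxy group, the ring system and C6, with no hydrogen, and is drawn as the radical centre.

B: What do we call this step?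

A: The step is an attack of a carbon radical at the unsubstituted end of a vinyl arene.

B: Two questions on geometry, then. How long is C6-C2 at the saddle point, and how far has C6-C5 changed there?

A: The calculation finds C6-C2 at 2.57 Å in the transition structure. Beside it stands C6-C5 measuring 1.34 Å at the transition state.

B: What are the values for C6-C5 on either side of that structure?

A: The computed values are C6-C5 measuring 1.33 Å in the path's first minimum and C6-C5 measuring 1.49 Å at the path's product end. Next to that stands C6-C2 measuring 1.52 Å at the path's end.

B: Now the energies. What do they refer to?

A: Barriers count from the complex of the two partners, as gas-phase free energy (low modes treated after Grimme, at 298 K and 1 atm). The origin of the energies and structures is a neural network potential named OrbMol v2.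

B: How high is the climb to that transition state?

A: The calculation arrives at a barrier that comes to 2.6 kcal/mol. One arrangement and conformer of the partners was followed, and a lower one is not ruled out.

B: And where does the step finish?

A: The radical product comes with a reaction energy of -40.5 kcal/mol from the first minimum to the last. The potential was built to copy ωB97M-V in def2-TZVPD.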